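Start with what the drawing settles: `C=C/[CH:9]=[N+:6](/C)[O-:7].CO/[CH:4]=[CH:1]/C>>C=C[C@@H:9]1[N:6](C)[O:7][C@@H:4](OC)[C@@H:1]1C`. The vinyl group stands on C9, and its neighbour N6 carries a methyl group and O7. On the other molecule the methoxy group stands on C4 and a methyl group on C1. Two bonds form, C9-C1 and O7-C4, while C9-N6 and C1-C4 each drop to a single bond. The product holds a five-membered ring of C9, N6, O7, C4 and C1.

The step drawn here, read from left to right, is a 1,3-dipolar cycloaddition of a nitrone to an alkene.

What does the drawing leave open? It carries no energy. How high is the saddle point between these structures, how much energy lies between the two sides, and how far do those numbers differ from level to level?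

A sceptic asks next where the geometries come from. The saddle point, the exo transition state with its ring of five reacting atoms, and the minima on both sides were optimised at B3LYP-D3(BJ)/def2-SVP. Every other level here is a single point on those geometries.

Unless something else is named, an energy here is an electronic energy at B3LYP-D3(BJ)/def2-SVP in the gas phase and a barrier is counted from the separated molecules. For the saddle point the calculation finds an 11.8 kcal/mol barrier at B3LYP-D3(BJ)/def2-SVP in the gas phase, in electronic energy, above the separated molecules. For the product side, the answer is a -27.8 kcal/mol reaction energy at B3LYP-D3(BJ)/def2-SVP in the gas phase, in electronic energy, between the separate, relaxed molecules of the two sides.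

Is that barrier a property of these structures alone, or does the level have a say? Take B3LYP/def2-SVP next, on the same structures. The saddle point now stands at a 21.4 kcal/mol barrier at B3LYP/def2-SVP//B3LYP-D3(BJ)/def2-SVP in the gas phase, in electronic energy, above the separated molecules. The two sides are separated by a -19.3 kcal/mol reaction energy at B3LYP/def2-SVP//B3LYP-D3(BJ)/def2-SVP in the gas phase, in electronic energy, between the separate, relaxed molecules of the two sides. Set against the geometry's own level, with B3LYP-D3(BJ)/def2-SVP as the reference, B3LYP/def2-SVP//B3LYP-D3(BJ)/def2-SVP gives a barrier, counted from the separated molecules, that is 9.6 kcal/mol higher, in electronic energy in the gas phase.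

What happens with another functional and another basis set at once? For PBE0-D3(BJ)/def2-TZVP the question has to be asked afresh. The computed saddle point lies at a 16.7 kcal/mol barrier at PBE0-D3(BJ)/def2-TZVP//B3LYP-D3(BJ)/def2-SVP in the gas phase, in electronic energy, above the separated molecules. The product side comes with a -29.0 kcal/mol reaction energy at PBE0-D3(BJ)/def2-TZVP//B3LYP-D3(BJ)/def2-SVP in the gas phase, in electronic energy, between the separate, relaxed molecules of the two sides. The shift has to be stated as well: with B3LYP-D3(BJ)/def2-SVP as the reference, PBE0-D3(BJ)/def2-TZVP//B3LYP-D3(BJ)/def2-SVP gives a barrier, counted from the separated molecules, that is 4.9 kcal/mol higher, in electronic energy in the gas phase.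

One level remains to be checked, ωB97X-D/6-311+G(d,p), and the same two questions go to it. For the saddle point it has a 17.6 kcal/mol barrier at ωB97X-D/6-311+G(d,p)//B3LYP-D3(BJ)/def2-SVP in the gas phase, in electronic energy, above the separated molecules. Between the two sides stands a -31.0 kcal/mol reaction energy at ωB97X-D/6-311+G(d,p)//B3LYP-D3(BJ)/def2-SVP in the gas phase, in electronic energy, between the separate, relaxed molecules of the two sides. And the shift for this last one? With B3LYP-D3(BJ)/def2-SVP as the reference, ωB97X-D/6-311+G(d,p)//B3LYP-D3(BJ)/def2-SVP gives a barrier, counted from the separated molecules, that is 5.8 kcal/mol higher, in electronic energy in the gas phase. Endo and exo go by the alkene's methyl group here, and not by its ether group.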